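`COB(OC)[C:4]1=[CH:11][C@H:7]2[O:10][C:2](=O)[C@:9]1(F)[CH:5]=[CH:3]2>>O=[C:2]=[O:10].COB(OC)[c:4]1[c:9](F)[cH:5][cH:3][cH:7][cH:11]1`

`O=[C:2]1[O:10][C@@H:7]2[CH:3]=[CH:5][C@@:9]1(F)[CH:4]=[CH:11]2>>O=[C:2]=[O:10].F[c:9]1[cH:5][cH:3][cH:7][cH:11][cH:4]1`

One class holds both reactions shown: taken from left to right as drawn, either one is a retro-Diels-Alder loss of carbon dioxide from the bicyclic adduct of a 2-pyrone and an alkyne.

The dimethoxyboryl member and the hydrogen member share one skeleton on the left-hand side: a six-membered carbon ring of C4, C11, C7, C3, C5 and C9, bridged across C9 and C7 by a two-atom lactone link of C2 and O10, with a carbonyl oxygen on C2 and fluorine on C9. That ring carries two double bonds, C4-C11 and C5-C3. The right-hand side of each member has two separate molecules: carbon dioxide, made of C2, O10 and the carbonyl oxygen, and a benzene ring built from the six ring carbons. Two bonds break in both reactions, C9-C2 and C7-O10. No new pair of atoms is joined. O10-C2 rises to a double bond, and C9-C5, C9-C4, C3-C7 and C7-C11 gain double-bond character as bonds of the benzene ring. C5-C3 and C4-C11, drawn double on the left-hand side, become bonds of that same ring.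

The one changed group stands on C4: dimethoxyboryl, joined through boron, in the dimethoxyboryl member, and hydrogen in the hydrogen member. C4 belongs to neither broken bond. It is next to C9, one end of the broken C9-C2 bond, and C11 stands between it and C7, one end of the broken C7-O10 bond. On the right-hand side the group is on C4 of the benzene ring, next to C9 with its fluorine.

In the solvent model no structure is relaxed again: reactants and products stand as optimised in the gas phase; lower means further towards the negative; at 1.0 kcal/mol or less apart, two reaction energies are too close to call; right-hand side less left-hand side, taken between the separate, relaxed molecules of the two sides: that is either member's reaction energy; the level B3LYP-D3(BJ)/def2-SVP and electronic energy are common to the four reaction energies.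

The dimethoxyboryl member has a reaction energy of -49.4 kcal/mol in the gas phase, the hydrogen member one of -53.5 kcal/mol: the hydrogen member is lower in reaction energy by 4.1 kcal/mol.

For the reaction energy in a conductor-like polarizable continuum model of acetonitrile the calculation returns -46.7 kcal/mol for the dimethoxyboryl member and -49.8 kcal/mol for the hydrogen member; the difference comes to 3.1 kcal/mol, and the lower value belongs to the hydrogen member.

The hydrogen member's reaction energy less the dimethoxyboryl member's equals the energy of an exchange on paper, in which the hydrogen member's reaction runs forwards and the dimethoxyboryl member's backwards.

The dimethoxyboryl member's reaction energy shifts by +2.7 kcal/mol between the gas phase and the conductor-like model of acetonitrile; the hydrogen member's shifts by +3.7 kcal/mol; with its sign, the difference is -4.1 kcal/mol before and -3.1 kcal/mol after the change, 1.0 kcal/mol apart.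

For this class the count runs over 326 pairs, which draw on 245 reactions: the median shift of a reaction energy is 3.1 kcal/mol in size, the median change of a difference 0.3 kcal/mol; eight in ten differences change by 0.5 kcal/mol or less; a lower member is named in the gas phase in 247 pairs; in the conductor-like model of acetonitrile that member stays lower in 234, gives way in none, and the call is too close in 13; this pair was itself counted.

If the pair is a new one of this class, carry the difference in the gas phase over unchanged; eight times out of ten the difference in the conductor-like model of acetonitrile lies within 0.5 kcal/mol of that; of the 247 ranked pairs the ranking survives in 234; single reaction energies are shifted at least twice as much, 3.1 kcal/mol against 0.3 kcal/mol in the median; the counts compare one setting with the other and give no verdict on the continuum model.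

In this pair the difference changes by 1.0 kcal/mol, outside the rule's 0.5 kcal/mol; and the hydrogen member keeps the lower reaction energy from the gas phase to the conductor-like model of acetonitrile.

How often such an estimate holds was counted on some computed cases of the class; for further cases it may hold less often.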